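In `C[C:7]#[N+:8][CH2-:1].CCO[C:2](C)=[CH2:6]>>CCO[C@@:2]1(C)[CH2:1][N:8]=[C:7](C)[CH2:6]1`, C7 carries a methyl group and C1 is a methylene carbon with a formal negative charge on the positively charged N8; in the other molecule an ethoxy group and a methyl group share C2, while C6 is a bare methylene end. Two bonds form, C7-C6 and C1-C2, while C6-C2 drops to a single bond and C7-N8 drops from a triple to a double bond. The product `CCO[C@@]1(C)CN=C(C)C1` holds a ring of five atoms.

The step drawn here, read from left to right, is a 1,3-dipolar cycloaddition of a nitrile ylide to an alkene.

From the structures one would expect the ethoxy group to make this alkene a mismatched partner for a dipole with a high-lying filled orbital, and that should raise the barrier. The approach of C1 to C2 should also meet resistance at the forming quaternary centre. The forecaster judged the high reactivity of the dipole to outweigh these costs. The forecaster reasoned that two sigma bonds would replace two pi bonds. The loss of the charge separation of the ylide should add to the energy released.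

Unless something else is named, barriers are counted from the separated molecules and given in electronic energy, in the gas phase, at ωB97M-V/def2-TZVP//B3LYP-D3(BJ)/def2-SVP. The calculation finds a barrier of 15.1 kcal/mol in electronic energy above the separated molecules at ωB97M-V/def2-TZVP//B3LYP-D3(BJ)/def2-SVP in the gas phase. The blind forecast of 13.0 kcal/mol for the barrier in electronic energy above the separated molecules at ωB97M-V/def2-TZVP//B3LYP-D3(BJ)/def2-SVP in the gas phase lies 2.1 kcal/mol under the calculated value.

Zero-point energy enters next, and the saddle point then stands at a barrier of 16.1 kcal/mol in electronic energy with zero-point energy above the separated molecules at ωB97M-V/def2-TZVP//B3LYP-D3(BJ)/def2-SVP in the gas phase. The enthalpy of activation is the difference in enthalpy between the saddle point and the separated molecules: electronic energy plus zero-point energy, thermal energy of motion and the pressure-volume term. For this kind of energy the step has a barrier of 15.5 kcal/mol in enthalpy above the separated molecules at ωB97M-V/def2-TZVP//B3LYP-D3(BJ)/def2-SVP in the gas phase. Going from electronic energy to enthalpy at B3LYP-D3(BJ)/def2-SVP in the gas phase moves the barrier, counted from the separated molecules, by 0.4 kcal/mol: the two values count as about the same.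

The harmonic treatment of free energy brings a barrier of 28.5 kcal/mol in free energy (harmonic, 1 atm) above the separated molecules at ωB97M-V/def2-TZVP//B3LYP-D3(BJ)/def2-SVP in the gas phase. Going from electronic energy to free energy (harmonic, 1 atm) at B3LYP-D3(BJ)/def2-SVP in the gas phase raises the barrier, counted from the separated molecules, by 13.4 kcal/mol. Treating the low modes after Grimme leaves a barrier of 29.1 kcal/mol in free energy (low modes after Grimme, 1 atm) above the separated molecules at ωB97M-V/def2-TZVP//B3LYP-D3(BJ)/def2-SVP in the gas phase. A change of standard state leads to a barrier of 26.7 kcal/mol in free energy (harmonic, 1 M) above the separated molecules at ωB97M-V/def2-TZVP//B3LYP-D3(BJ)/def2-SVP in the gas phase, and with the low modes after Grimme to a barrier of 27.2 kcal/mol in free energy (low modes after Grimme, 1 M) above the separated molecules at ωB97M-V/def2-TZVP//B3LYP-D3(BJ)/def2-SVP in the gas phase.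

The step leads to the ring. The path has a reaction energy of -67.2 kcal/mol in electronic energy between the minima at the two ends of the path at ωB97M-V/def2-TZVP//B3LYP-D3(BJ)/def2-SVP in the gas phase. The path also shows a reaction energy of -58.2 kcal/mol in electronic energy between the minima at the two ends of the path at B3LYP-D3(BJ)/def2-SVP in the gas phase. The step carries a reaction energy of -73.0 kcal/mol in electronic energy between the separate, relaxed molecules of the two sides at ωB97M-V/def2-TZVP//B3LYP-D3(BJ)/def2-SVP in the gas phase. The blind forecast of -55.0 kcal/mol for the reaction energy in electronic energy between the separate, relaxed molecules of the two sides at ωB97M-V/def2-TZVP//B3LYP-D3(BJ)/def2-SVP in the gas phase lies 18.0 kcal/mol over the calculated value.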